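The question: how high is the barrier of the step `C[C:4](=[CH2:6])/[CH:9]=[CH:5]\N>>C[C:4]1=[CH:9][CH:5](N)[CH2:6]1`, and how far does that number differ from level to level?

In the open-chain reactant, a methyl group sits on C4, and C4 is doubly bonded to the methylene end C6. C4 is also singly bonded to C9, which carries one hydrogen. C9 is doubly bonded to C5, and C5 carries the amino group and one hydrogen. The two ends of this chain are C6 and C5. In the product these two carbons are bonded, so a four-membered ring closes. Reading the two drawings side by side, C5-C6 forms, C4-C6 drops to a single bond, C4-C9 rises to a double bond, and C9-C5 drops to a single bond. At the saddle point, the reacting atoms form a ring of four atoms.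

The saddle point and the minima on both sides were optimised at B3LYP-D3(BJ)/def2-SVP in the gas phase. Every other level here is a single point on those optimised structures. What barrier does each level give for this closure? What reaction energy does each level give? How far does each number lie from the one at the level of the optimisation?

The energies need a convention: unless something else is named, an energy here is an electronic energy at B3LYP-D3(BJ)/def2-SVP in the gas phase, and a barrier is counted from the minimum at the reactant end of the path.

The calculation gives this ring closure a 56.7 kcal/mol barrier in electronic energy above the minimum at the reactant end of the path at B3LYP-D3(BJ)/def2-SVP in the gas phase. Next comes a 56.8 kcal/mol barrier in electronic energy above the minimum at the reactant end of the path at B3LYP/def2-SVP//B3LYP-D3(BJ)/def2-SVP in the gas phase. The third barrier is a 58.2 kcal/mol barrier in electronic energy above the minimum at the reactant end of the path at M06-2X/def2-TZVP//B3LYP-D3(BJ)/def2-SVP in the gas phase.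

Now the step from the open chain to the ring as a whole. Its first value is a reaction energy in electronic energy between the minima at the two ends of the path at B3LYP-D3(BJ)/def2-SVP in the gas phase that comes to 15.7 kcal/mol. Beside it stands a reaction energy in electronic energy between the minima at the two ends of the path at B3LYP/def2-SVP//B3LYP-D3(BJ)/def2-SVP in the gas phase that comes to 15.1 kcal/mol. The third value is a reaction energy in electronic energy between the minima at the two ends of the path at M06-2X/def2-TZVP//B3LYP-D3(BJ)/def2-SVP in the gas phase that comes to 13.6 kcal/mol.

There remain the shifts of the barrier against the level of the optimisation. To begin with, going from B3LYP-D3(BJ)/def2-SVP to B3LYP/def2-SVP//B3LYP-D3(BJ)/def2-SVP, in electronic energy in the gas phase, moves the barrier, counted from the minimum at the reactant end of the path, by 0.1 kcal/mol, which counts as about the same. Finally, going from B3LYP-D3(BJ)/def2-SVP to M06-2X/def2-TZVP//B3LYP-D3(BJ)/def2-SVP, in electronic energy in the gas phase, raises the barrier, counted from the minimum at the reactant end of the path, by 1.6 kcal/mol.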